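What exactly changes in this molecule when its silyl group shifts along the carbon chain?

Let us take that from the drawing: `Fc1ccccc1/[CH:9]=[CH:5]/[CH2:3][SiH3:7]>>Fc1ccccc1[C@@H:9]([CH:5]=[CH2:3])[SiH3:7]`.

As drawn, from left to right, this step is a 1,3-silyl shift of an allylsilane.

Read the three chain carbons in order. C9 is joined directly to the benzene ring and carries one hydrogen. That ring has a fluorine on the ring carbon next to the one bearing C9, which places the fluorine ortho to the chain. C5 is the middle carbon, with one hydrogen and no other group. C3, at the other end of the chain, is a methylene carbon with two hydrogens, and it holds the silicon. Si7 carries three hydrogens and has C3 as its sole carbon neighbour. In the reactant, C9 and C5 share a double bond, drawn trans, while C3 and C5 share a single bond.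

Four bonds change in this one molecule. Si7-C3 breaks and Si7-C9 forms, which hands the silicon from one end of the three-carbon chain to the other. C3-C5 rises to a double bond, and C5-C9 drops to a single bond. No hydrogen changes its atom, and the benzene ring and its fluorine are the same on both sides.

New in the product are a vinyl group on C9, made up of C5 and a methylene end at C3, and a silyl group on C9. C9 now bears four different groups: hydrogen, the fluorinated benzene ring, the silyl group and the vinyl group, in the one configuration that the drawing gives.

B3LYP-D3(BJ)/def2-SVP, gas phase, for energies, geometries and harmonic frequencies alike; in this class one molecule passes through the saddle point, and both barriers count from the reactant at its lowest located minimum.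

Vibrations keep half a quantum each even at absolute zero: the zero-point energy; its change on the way to the saddle point goes into the barrier.

This reaction's barrier: 46.9 kcal/mol in electronic energy, 45.9 kcal/mol with zero-point energy; the correction is -1.0 kcal/mol.

145 reactions counted for the class: a median correction of -1.1 kcal/mol, four in five between -1.3 kcal/mol and -0.9 kcal/mol.

For a further reaction of the class: its electronic barrier less 1.1 kcal/mol, margin 0.2 kcal/mol: enough in at least four of five counted reactions.

For this reaction the median correction gives 45.8 kcal/mol, the computed barrier 45.9 kcal/mol: a gap of 0.1 kcal/mol, inside the margin.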